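The drawing `N#C[C@@H:9]1[C:1](=O)[CH:6]=[C:3]1Oc1ccccc1>>N#C/[CH:9]=[C:3](/Oc1ccccc1)[CH:6]=[C:1]=O` puts a cyano group and one hydrogen on C9, a phenoxy group on C3, one hydrogen on C6 and a carbonyl oxygen on C1. The reactant `N#C[C@@H:9]1[C:1](=O)[CH:6]=[C:3]1Oc1ccccc1` has a four-membered ring. Its ring atoms run C9, C1, C6, C3 and back to C9, with the only ring double bond between C6 and C3. The carbonyl carbon C1 stands between C9 and C6, and the phenoxy carbon C3 stands between C6 and C9.

On the right of the arrow the ring is gone. The product `N#C/[CH:9]=[C:3](\[CH:6]=[C:1]=O)Oc1ccccc1` is an open chain that runs C9, C3, C6, C1 and ends in the carbonyl oxygen. The cyano group has stayed on C9 and the phenoxy group on C3. C1-C9 breaks. C1-C6 rises to a double bond, C3-C9 rises to a double bond, and C6-C3 drops to a single bond. C1 now carries two double bonds, one to C6 and one to its oxygen.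

The step drawn here, read from left to right, is an electrocyclic ring opening of a cyclobutenone to a vinylketene.

The drawings leave open the height of the path and the place of its top. Energies are given in electronic energy at B3LYP-D3(BJ)/def2-SVP in the gas phase, unless something else is named, and a barrier is counted from the minimum at the reactant end of the path. Bond orders are Wiberg bond orders in the IAO basis. The bond to look at along the path is C1-C9, the ring bond between the carbonyl carbon and the carbon with the cyano group. 1% into the stretch of the path in which the bonds change, the electronic energy at B3LYP-D3(BJ)/def2-SVP in the gas phase stands at 6.2 kcal/mol above the minimum at the reactant end of the path; C1-C9 is 1.66 Å long (bond order 0.79).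

How many stages do these bond changes take? In the calculation, along the path the bonds change in one stage.

Where along that stretch does the breaking bond reach the middle of its change? C1-C9 is half changed at 47% of the stretch of the path in which the bonds change.

And where does the top of the climb lie? Here, the transition state lies at 57% of that stretch. Judged by how far the bond changes have come, the transition state is late.

How far apart are C1 and C9 at the top? The ring is still the thing to look at there, with its one breaking bond. 57% into the stretch of the path in which the bonds change, the electronic energy at B3LYP-D3(BJ)/def2-SVP in the gas phase stands at 18.1 kcal/mol above the minimum at the reactant end of the path; C1-C9 is 2.18 Å long (bond order 0.35).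

How high is the climb, then, counted as a barrier? The step has an 18.1 kcal/mol barrier in electronic energy above the minimum at the reactant end of the path at B3LYP-D3(BJ)/def2-SVP in the gas phase. Beside it stands a 21.0 kcal/mol barrier in electronic energy above the minimum at the reactant end of the path at ωB97M-V/def2-TZVP//B3LYP-D3(BJ)/def2-SVP in the gas phase.

Beyond the transition state the pair to look at is still C1 and C9, the two carbons that the open chain no longer joins. 94% into the stretch of the path in which the bonds change, the electronic energy at B3LYP-D3(BJ)/def2-SVP in the gas phase stands at 11.1 kcal/mol above the minimum at the reactant end of the path; C1-C9 is 2.53 Å long (bond order 0.10). The point at 94% of that stretch is not the path's end: its energy stands 17.3 kcal/mol above the minimum at the product end of the path. The step has a reaction energy in electronic energy between the minima at the two ends of the path at B3LYP-D3(BJ)/def2-SVP in the gas phase that comes to -6.2 kcal/mol.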